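`O=C(C(F)(F)F)[C:5]#[N+:7][S-:8].CO[C@@H](C)[CH:2]=[O:6]`

C5-C2 and S8-O6 are the two bonds that have to be made in `O=C(C(F)(F)F)[C:5]#[N+:7][S-:8].CO[C@@H](C)[CH:2]=[O:6]>>CO[C@@H](C)[C@H:2]1[C:5](C(=O)C(F)(F)F)=[N:7][S:8][O:6]1`.

The step drawn here, read from left to right, is a 1,3-dipolar cycloaddition of a nitrile sulfide to a carbonyl group. This way round is one of two ways in which these two partners could add; calculation alone does not settle which way such partners take in an experiment.

The first partner, `O=C([C:5]#[N+:7][S-:8])C(F)(F)F`, is a linear chain of three reacting atoms. C5 is triply bonded to N7, N7 bears the formal positive charge, and S8, attached to N7, bears the formal negative charge. Beyond the reacting atoms, C5 carries a trifluoroacetyl group, whose carbonyl carbon is the atom attached to C5. The second partner, `CO[C@@H](C)[CH:2]=[O:6]`, is an aldehyde. C2 is double-bonded to O6 and bears one hydrogen. Its remaining bond goes to a stereogenic carbon that carries a methoxy group, a methyl group and a hydrogen.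

The carbon end of the first partner, C5, bonds to the carbonyl carbon C2, and the sulfur end, S8, bonds to the carbonyl oxygen O6. C5-N7 drops to a double bond, and C2-O6 drops to a single bond. The product, `CO[C@@H](C)[C@@H:2]1[O:6][S:8][N:7]=[C:5]1C(=O)C(F)(F)F`, contains a new five-membered ring of C2, C5, N7, S8 and O6, and the formal charges on N7 and S8 are gone. C2 is now a stereogenic ring carbon bearing hydrogen, O6, C5 and the methoxy-bearing side chain. C5 bears the trifluoroacetyl group beside its bonds to C2 and N7, and S8 links N7 to O6.

Barriers from the separated molecules, in electronic energy, in the gas phase, on geometries optimised at B3LYP-D3(BJ)/def2-SVP. -2.9 kcal/mol: by so much this step's barrier moves from M06-2X/def2-TZVP, 12.6 kcal/mol, to ωB97M-V/def2-TZVP, 9.7 kcal/mol. Its class, 52 steps computed alike, has a median of -1.9 kcal/mol for that change, with eight of ten from -2.4 kcal/mol to -1.4 kcal/mol: this step lies under the lower end of that span. Take what M06-2X/def2-TZVP gives for the barrier of a next step computed alike, add the class's median, and the result estimates the ωB97M-V/def2-TZVP barrier within an allowance of 0.5 kcal/mol: for eight of ten or more of the counted steps the allowance was enough. Taken as it is, this step's barrier at M06-2X/def2-TZVP misses the one at ωB97M-V/def2-TZVP by 2.9 kcal/mol; with the median added it reads 10.7 kcal/mol and misses by 1.0 kcal/mol: outside the allowance. This step does not belong to the 52 steps counted.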